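`c1cc([S@@:1]([S:9][CH3:2])=[O:5])ccn1`

Three bonds have to be made or broken here, H2-O5, H2-C2 and S9-S1, and the labelled drawing shows where they lie: `c1cc([S@@:1]([S:9][CH3:2])=[O:5])ccn1>>[CH2:2]=[S:9].c1cc([S:1][OH:5])ccn1`. The step drawn here, read from left to right, is a syn elimination of a thiosulfinate over five centres, giving a thiocarbonyl compound and a sulfenic acid. In the reactant `[CH3:2][S:9][S@@:1](=[O:5])c1ccncc1`, S1 bears a doubly bonded oxygen, O5, then S9, and a pyridine ring, joined through the ring carbon para to the nitrogen. S1 is drawn with a defined configuration. S9 has two single bonds, one to S1 and one to C2, and C2 is a methyl carbon with three hydrogens, of which H2 is the one that moves. H2 passes from C2 to O5: the H2-C2 bond breaks and the H2-O5 bond forms. The S9-S1 bond breaks as well. C2-S9 rises to a double bond, which gives thioformaldehyde, `[CH2:2]=[S:9]`, with two hydrogens on C2. The other product is the sulfenic acid `[OH:5][S:1]c1ccncc1`: here S1 has two single bonds, one to the ring carbon and one to O5, and O5 bears the former H2. The level is B3LYP-D3(BJ)/def2-SVP throughout, and the kind of energy is electronic; as its zero a barrier has the reactant at its lowest located minimum; the structures are the gas-phase ones throughout, and a solvent model is laid on them in single-point calculations. The barrier of this step is 17.7 kcal/mol in the gas phase, 18.6 kcal/mol in a conductor-like polarizable continuum model of acetonitrile: the change of medium shifts the barrier by +0.9 kcal/mol. Taking the 89 counted steps of the class together, the median shift of the barrier is +0.9 kcal/mol; eight of ten lie between +0.1 kcal/mol and +1.5 kcal/mol; this step is one of the counted; it lies within that span. If a further step of this class is in question, add 0.9 kcal/mol to the value in the gas phase, and the result estimates that step's barrier in the conductor-like model of acetonitrile; the margin on that is 0.8 kcal/mol, the span's greatest distance from the median; the margin takes up the spread of the shift: how near a continuum model comes to a real solvent is another matter; more than half of the median shift is margin here (0.8 kcal/mol of 0.9 kcal/mol): the direction carries to a further step, the size much less so. For the step at hand, 17.7 kcal/mol plus 0.9 kcal/mol gives 18.6 kcal/mol, the very value computed in the conductor-like model of acetonitrile, to the tenth; without the 0.9 kcal/mol of the rule the gap is 0.9 kcal/mol. The def2-SVP basis is too small for the bonds of oxidised sulfur. With the geometries unchanged, a better level, ωB97M-V/def2-TZVP, gives this step a gas-phase barrier of 29.4 kcal/mol.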